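I begin with what the forecaster had. It saw the structures and the bonds that change. It saw no number of the calculation. I put myself in the same place and read the drawing.

The step as drawn is `COC(=O)[C:8]1=[C:6](c2ccc(C#N)cc2)[CH2:2][O:1][C:3](=O)[CH2:9]1>>COC(=O)[C:8]([C:6](c1ccc(C#N)cc1)=[CH2:2])=[CH2:9].O=[C:3]=[O:1]`.

As drawn, from left to right, this step is a retro-hetero-Diels-Alder loss of carbon dioxide from a 3,6-dihydro-2-pyranone to a diene.

What stands in the drawing? The ring has six atoms: O1, C2, C6, C8, C9 and C3. C2 and C9 are ring methylene carbons. C3 is the carbonyl carbon of the ring, joined to O1. C8 carries the methyl ester. C6 carries an aryl ring with a cyano group. C8 and C6 are joined by the ring double bond.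

Now I follow the atoms. C9-C3 breaks. C2-O1 breaks. C3 leaves with O1 and its carbonyl oxygen as carbon dioxide, and O1-C3 rises to a double bond. C8-C6 drops to a single bond. C9-C8 and C6-C2 each rise to a double bond. C2, C6, C8 and C9 are left as the diene.

What did the forecaster make of this? The forecaster reasoned that the reactant was a stable ester. It reasoned that breaking both bonds through one pericyclic array would be costly. The forecaster inferred a figure for the barrier from that cost.

Then came the lengths. The forecaster mistakenly reasoned that density developing at C9 and C8 would spread into the ester; the ester sits on C8, the middle carbon of the allyl unit, and a charge at C9 would spread to C6 instead. It expected the aryl ring with its cyano group to stabilise the forming diene. It expected C9-C3 to be the more advanced bond at the transition state. It thought that C2-O1 would lag somewhat because it was shorter and stiffer in the reactant. The forecaster inferred a length for each bond from that ordering.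

The forecaster pictured both bonds stretched and unsevered, with the diene partly formed. The forecaster concluded that the transition state would be central.

Now I open the calculation. How high is the climb? Unless something else is named, an energy here is a free energy (harmonic, 1 atm) at ωB97X-D/def2-TZVP on geometries from B3LYP-D3(BJ)/def2-SVP in the gas phase, and a barrier is counted from the minimum at the reactant end of the path. The calculation gives a barrier in free energy (harmonic, 1 atm) above the minimum at the reactant end of the path at ωB97X-D/def2-TZVP//B3LYP-D3(BJ)/def2-SVP in the gas phase that comes to 45.3 kcal/mol. The blind forecast of 37.0 kcal/mol for the barrier in free energy (harmonic, 1 atm) above the minimum at the reactant end of the path at ωB97X-D/def2-TZVP//B3LYP-D3(BJ)/def2-SVP in the gas phase was 8.3 kcal/mol too low.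

Across the whole step I then have a reaction energy in free energy (harmonic, 1 atm) between the minima at the two ends of the path at ωB97X-D/def2-TZVP//B3LYP-D3(BJ)/def2-SVP in the gas phase that comes to -9.7 kcal/mol.

I go to the geometry. For the carbon-carbon bond I start from C9-C3 measuring 1.52 Å at the reactant end of the path and arrive at C9-C3 measuring 1.80 Å at the transition state. The forecast of 2.25 Å for C9-C3 was 0.45 Å too long.

The carbon-oxygen bond is next. The optimised structures have C2-O1 measuring 1.42 Å at the reactant end of the path and C2-O1 measuring 2.16 Å at the transition state. The forecast of 2.05 Å for C2-O1 was 0.11 Å too short, which counts as a hit.

What do the bonds look like at the saddle point? The charges are IAO charges and the bond orders are of Wiberg's kind, in the IAO basis, at B3LYP-D3(BJ)/def2-SVP. The two breaking bonds stand at C9-C3 with a bond order of 0.58 at the transition state and C2-O1 with a bond order of 0.29. The bonds of the forming diene carry C9-C8 with a bond order of 1.30 and C6-C2 with a bond order of 1.47. Beside them I read C8-C6 with a bond order of 1.34 and O1-C3 with a bond order of 1.52.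

I put the two breaking bonds on a common scale. C9-C3 stands at 40% of its change in bond order. C2-O1 stands at 70% of its change in bond order. At the transition state, C2-O1 is further along than C9-C3. The blind forecast that C9-C3 would be the more advanced bond does not hold. The path runs in one stage, with a synchronicity of 0.73 at the transition state.

One question remains: where on the path does the saddle point sit? On average the two breaking bonds stand at 55% of their change in bond order at the transition state. The blind forecast that the transition state would be central holds: this is a central transition state.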